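Student: How high is the barrier for `C[S:5]Cc1cccc(Cl)c1.N#C[CH2:6][Br:1]>>C[S@@+:5](Cc1cccc(Cl)c1)[CH2:6]C#N.[Br-:1]`, and what does its transition state look like?

Tutor: The forecaster thought at once of a sulfur lone pair attacking a methylene carbon and pushing bromide away. Let us read the drawing carefully before any number comes in. As drawn, from left to right, this step is a bimolecular alkylation of a sulfide by an alkyl halide to a sulfonium salt. Partner A is `C[S:5]Cc1cccc(Cl)c1`, which bears S5, and partner B is `N#C[CH2:6][Br:1]`, which bears Br1 and C6. In partner A, S5 stands between a methyl group and a methylene group, and that methylene group leads to a benzene ring with a chlorine at the meta position. In partner B, C6 is a methylene carbon that carries both the cyano group and Br1. S5-C6 forms and C6-Br1 breaks. Both partners are neutral as drawn, while the products are a positively charged sulfur species and a bromide ion.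

Now follow the reasoning that came from those drawings alone. The forecaster judged sulfur to be a soft, polarizable and good nucleophile. It reasoned that the ring chlorine would weaken that sulfur only slightly, since its pull must pass through the methylene spacer. The forecaster argued that the cyano group should activate C6 and that bromide should be a good leaving group. It expected the surrounding medium to ease the step, since charge appears from neutral partners. The forecaster concluded from these points that a neutral sulfide meeting an activated primary bromide would face a barrier it could put a figure on. It pictured C6-Br1 stretched from its normal length and S5-C6 still elongated beyond its final value. The forecaster expected a central transition state, leaning neither clearly early nor late.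

Now we can turn to the calculation, and the shape of the path is the natural place to begin. The path has a single stage. Its saddle point carries a single imaginary frequency of 412i cm-1, and the optimised structure has an angle S5-C6-Br1 of 171° at the transition state.

Look at the bromine side of that structure. Partner B starts from C6-Br1 measuring 1.98 Å at the reactant end of the path. The saddle point has C6-Br1 measuring 2.52 Å at the transition state. The forecast of 2.45 Å for C6-Br1 came out 0.07 Å too short, which counts as a hit.

Then look at the sulfur side, beginning from where the bond ends up. The cation has S5-C6 measuring 1.83 Å at the product end of the path. The saddle point has S5-C6 measuring 2.46 Å at the transition state. The forecast of 2.35 Å for S5-C6 came out 0.11 Å too short, which counts as a hit.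

Lengths are one way to follow the electrons, and bond orders and charges are another. For these two quantities, the bond orders are of Wiberg's kind, in the IAO basis and the charges are IAO charges, at B3LYP-D3(BJ)/ma-def2-SVP (with p functions on hydrogen). Sulfur has a charge of 0.06 e on S5 at the reactant end of the path, and the saddle point gives it a charge of 0.34 e on S5 at the transition state. Bromine has a charge of -0.05 e on Br1 at the reactant end of the path, and the saddle point gives it a charge of -0.55 e on Br1 at the transition state.

How far has each bond travelled? The saddle point has a bond order of 0.39 for S5-C6 and a bond order of 0.43 for C6-Br1. S5-C6 has made 41% of its change in bond order, and C6-Br1 has made 56% of its change in bond order. On average the two forming and breaking bonds stand at 48% of their change in bond order. The blind forecast that the transition state would be central holds: this is a central transition state.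

That leaves your first question, the cost of reaching this structure. Unless something else is named, an energy here is an electronic energy with zero-point energy at ωB97M-V/def2-TZVP on geometries from B3LYP-D3(BJ)/ma-def2-SVP (with p functions on hydrogen) in a conductor-like polarizable continuum model of acetonitrile, and a barrier is counted from the separated molecules; the geometries were optimised in that medium too. The frontier orbitals of the two partners come next. The gap from the HOMO of partner B to the LUMO of partner A at B3LYP-D3(BJ)/ma-def2-SVP (with p functions on hydrogen), 7.3 eV, is larger than the gap from the HOMO of partner A to the LUMO of partner B at B3LYP-D3(BJ)/ma-def2-SVP (with p functions on hydrogen), 4.5 eV. Then we ask where the energy goes as the two molecules take up their saddle-point shapes. The electronic distortion energy of partner A at B3LYP-D3(BJ)/ma-def2-SVP (with p functions on hydrogen) in a conductor-like polarizable continuum model of acetonitrile, 0.3 kcal/mol, is smaller than that of partner B, 25.6 kcal/mol. Against that distortion stands an electronic interaction energy of -16.1 kcal/mol between the two distorted partners at the transition state at B3LYP-D3(BJ)/ma-def2-SVP (with p functions on hydrogen) in a conductor-like polarizable continuum model of acetonitrile. The 0.3 kcal/mol of electronic energy to distort partner A, the 25.6 kcal/mol of electronic energy to distort partner B and the electronic interaction energy of -16.1 kcal/mol between them add up to the barrier of 9.8 kcal/mol in electronic energy above the separated molecules at B3LYP-D3(BJ)/ma-def2-SVP (with p functions on hydrogen) in a conductor-like polarizable continuum model of acetonitrile. Across the whole step, the calculation arrives at a reaction energy in electronic energy with zero-point energy between the separate, relaxed molecules of the two sides at ωB97M-V/def2-TZVP//B3LYP-D3(BJ)/ma-def2-SVP (with p functions on hydrogen) in a conductor-like polarizable continuum model of acetonitrile that comes to -0.6 kcal/mol. The climb you asked about comes out as a 19.4 kcal/mol barrier in electronic energy with zero-point energy above the separated molecules at ωB97M-V/def2-TZVP//B3LYP-D3(BJ)/ma-def2-SVP (with p functions on hydrogen) in a conductor-like polarizable continuum model of acetonitrile. The blind forecast of 18.0 kcal/mol for the barrier in electronic energy with zero-point energy above the separated molecules at ωB97M-V/def2-TZVP//B3LYP-D3(BJ)/ma-def2-SVP (with p functions on hydrogen) in a conductor-like polarizable continuum model of acetonitrile came out 1.4 kcal/mol too low, which counts as a hit.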